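Student: If a paper quotes a barrier for this methane loss, how far does that number depend on the level that was used?

Let us begin with the molecule, `CC(O)[CH:9](C)[NH:4][CH2:3][CH3:6]`. The nitrogen N4 carries one hydrogen and two carbon groups. One is an ethyl group, made of the methylene carbon C3 and the terminal methyl carbon C6. The other is C9, which bears the hydrogen H9, a methyl group, and a neighbouring carbon that holds a hydroxyl group and a further methyl group. The products are methane, `[CH4:6]`, and `C[C@@H](O)[C-:9](C)[NH+:4]=[CH2:3]`, in which N4 is drawn with a positive and C9 with a negative formal charge.

Reading the two sides against each other tells which bonds are involved. C9-H9 breaks and C3-C6 breaks, while C6-H9 forms, so the methyl carbon leaves with the hydrogen that stood on C9. C3-N4 rises to a double bond. At the saddle point the reacting atoms H9, C9, N4, C3 and C6 form a ring of five atoms.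

Two questions are open. How high is the barrier of this step at each level? And how far does each of the other levels stand from the one that gave the geometries?

A convention comes before any energy: barriers are counted from the minimum at the reactant end of the path; unless something else is named they are given in electronic energy, in the gas phase, at B3LYP-D3(BJ)/def2-SVP. The other levels are single points on those same optimised structures.

For the barriers, the calculation finds that on the geometries optimised at B3LYP-D3(BJ)/def2-SVP, the saddle point's and those of the minima on both sides, the barrier in electronic energy above the minimum at the reactant end of the path in the gas phase comes to 77.7 kcal/mol at B3LYP-D3(BJ)/def2-SVP, 78.3 kcal/mol at B3LYP/def2-SVP, 84.9 kcal/mol at M06-2X/def2-TZVP and 85.0 kcal/mol at ωB97M-V/def2-TZVP.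

The reaction energies deserve a paragraph of their own. At the geometry's own level the step has a reaction energy of 36.4 kcal/mol in electronic energy between the minima at the two ends of the path at B3LYP-D3(BJ)/def2-SVP in the gas phase. Leaving the dispersion term out gives a reaction energy of 35.5 kcal/mol in electronic energy between the minima at the two ends of the path at B3LYP/def2-SVP//B3LYP-D3(BJ)/def2-SVP in the gas phase. Next comes a reaction energy of 41.9 kcal/mol in electronic energy between the minima at the two ends of the path at M06-2X/def2-TZVP//B3LYP-D3(BJ)/def2-SVP in the gas phase. The remaining level yields a reaction energy of 43.7 kcal/mol in electronic energy between the minima at the two ends of the path at ωB97M-V/def2-TZVP//B3LYP-D3(BJ)/def2-SVP in the gas phase.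

Now the shifts against the geometry's own level, in the same order. As for the dispersion term, at B3LYP-D3(BJ)/def2-SVP, in electronic energy, the D3(BJ) dispersion term moves the barrier, counted from the minimum at the reactant end of the path, by 0.6 kcal/mol, which counts as about the same. For the next level, in electronic energy in the gas phase, the change from B3LYP-D3(BJ)/def2-SVP to M06-2X/def2-TZVP//B3LYP-D3(BJ)/def2-SVP raises the barrier, counted from the minimum at the reactant end of the path, by 7.3 kcal/mol. And for the remaining one, in electronic energy in the gas phase, the change from B3LYP-D3(BJ)/def2-SVP to ωB97M-V/def2-TZVP//B3LYP-D3(BJ)/def2-SVP raises the barrier, counted from the minimum at the reactant end of the path, by 7.3 kcal/mol.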